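Let us put the step on the board as drawn and read it slowly, atom by atom: `N#C[C:7]#[N+:5][N-:3]c1ccccc1.COC(=O)[C:9]#[N:1]>>COC(=O)[c:9]1[n:3](-c2ccccc2)[n:5][c:7](C#N)[n:1]1`.

On the left we have a chain of three atoms, C7, N5 and N3. N5 carries the formal positive charge and N3 the formal negative charge. C7 is triple-bonded to N5, and N5 is singly bonded to N3. N3 bears a phenyl group and C7 bears a cyano group, so both ends of this chain carry a substituent. In the second molecule, C9 bears a methyl ester group and is triple-bonded to N1, which carries nothing else. The cyano group on C7 is a separate group from the C9 and N1 pair, and it stays in place on the right-hand side.

In the drawing, C7 meets N1 and N3 meets C9, so two bonds form: C7-N1 and N3-C9. The product as drawn holds a five-membered ring. On the right, N3 keeps its phenyl group, C7 its cyano group and C9 its ester group. C7-N5 and N1-C9, triple bonds on the left, stand as ring bonds on the right.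

The step drawn here, read from left to right, is a 1,3-dipolar cycloaddition of a nitrile imine to a cyano group.

Two conventions come before we ask anything of the calculation. Unless the sentence names something else, read every energy as electronic energy at B3LYP-D3(BJ)/def2-SVP in the gas phase and every barrier as measured from the complex of the two partners. By bond order is meant the Wiberg bond order in the IAO basis, by charge the IAO charge. In the calculation, the path runs in one stage.

Where does the transition state lie? The transition state comes at 26% of the stretch of the path in which the bonds change. How far have the two forming bonds come there, on the measure of bond order? Early or late is judged here by the bond orders: on average the two forming bonds have come 18% of their way at the transition state (early under 40%, late over 60%), which makes it early; the place on the way, in per cent of the stretch, is a second measure.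

How high is the barrier? The calculation gives a 9.9 kcal/mol barrier at B3LYP-D3(BJ)/def2-SVP in the gas phase, in electronic energy, above the complex of the two partners. Beside it stands a 10.8 kcal/mol barrier at ωB97M-V/def2-TZVP//B3LYP-D3(BJ)/def2-SVP in the gas phase, in electronic energy, above the complex of the two partners.

Along the path we keep our eyes on the atom pairs C7 with N1 and N3 with C9: the point at 25% of the stretch of the path in which the bonds change has an electronic energy at B3LYP-D3(BJ)/def2-SVP in the gas phase of 9.9 kcal/mol above the complex of the two partners, with 2.10 Å for C7-N1 (bond order 0.27), 2.32 Å for N3-C9 (0.17).

Next come C7-N1 and N3-C9 once again: the point at 74% of that stretch has an energy of -26.1 kcal/mol, with 1.46 Å for C7-N1 (bond order 1.07), 1.83 Å for N3-C9 (0.75).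

The point at 74% of that stretch is not the path's end: its energy stands 44.4 kcal/mol above the minimum at the product end of the path. For the step as a whole, the calculation arrives at a reaction energy of -70.5 kcal/mol at B3LYP-D3(BJ)/def2-SVP in the gas phase, in electronic energy, between the minima at the two ends of the path.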